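On one side stands `O=[C:2]=[C:9](Cl)Cl`, in which C2 carries the oxygen and a double bond to C9, and C9 carries two chlorine atoms. On the other side stands `CC[C:6]#[C:1]COC`, in which a triple bond joins C6 and C1. An ethyl group sits on C6, and a methoxymethyl group sits on C1, with its ether oxygen one methylene away from that carbon. Neither C6 nor C1 bears a hydrogen. The reaction as drawn is `O=[C:2]=[C:9](Cl)Cl.CC[C:6]#[C:1]COC>>CC[C:6]1=[C:1](COC)[C:2](=O)[C:9]1(Cl)Cl`. The step drawn here, read from left to right, is a [2+2] cycloaddition of a ketene with an alkyne to a cyclobutenone. The new bond C9-C6 joins the dichlorinated carbon to the ethyl-bearing carbon, and the new bond C2-C1 joins the carbonyl carbon to the carbon with the methoxymethyl group. C9-C2 drops to a single bond, and C1-C6 drops to a double bond. The product `CCC1=C(COC)C(=O)C1(Cl)Cl` contains a four-membered ring.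

How high is the saddle point between these two sides? And how far does that height move from one kind of energy to the next? Energies are given in electronic energy at ωB97M-V/def2-TZVP//B3LYP-D3(BJ)/def2-SVP in the gas phase and a barrier is counted from the separated molecules, unless something else is named. On this footing, the step has a 10.0 kcal/mol barrier in electronic energy above the separated molecules at ωB97M-V/def2-TZVP//B3LYP-D3(BJ)/def2-SVP in the gas phase. Zero-point energy comes in first, and the step then shows a 10.2 kcal/mol barrier in electronic energy with zero-point energy above the separated molecules at ωB97M-V/def2-TZVP//B3LYP-D3(BJ)/def2-SVP in the gas phase. Enthalpy is the next kind, with a 10.0 kcal/mol barrier in enthalpy above the separated molecules at ωB97M-V/def2-TZVP//B3LYP-D3(BJ)/def2-SVP in the gas phase. Free energy comes after it, and the calculation places the step at a 22.2 kcal/mol barrier in free energy (harmonic, 1 atm) above the separated molecules at ωB97M-V/def2-TZVP//B3LYP-D3(BJ)/def2-SVP in the gas phase. The barrier, counted from the separated molecules, rises by 12.2 kcal/mol when free energy (harmonic, 1 atm) takes the place of electronic energy at B3LYP-D3(BJ)/def2-SVP in the gas phase.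

The treatment of low modes after Grimme gives each vibration an entropy between that of a harmonic oscillator and that of a free rotor, the softer the vibration, the closer to the rotor, while zero-point energy and enthalpy stay harmonic. Applied to this saddle point, it yields a 23.5 kcal/mol barrier in free energy (low modes after Grimme, 1 atm) above the separated molecules at ωB97M-V/def2-TZVP//B3LYP-D3(BJ)/def2-SVP in the gas phase. The standard state is the remaining setting, and a change of it gives a 20.3 kcal/mol barrier in free energy (harmonic, 1 M) above the separated molecules at ωB97M-V/def2-TZVP//B3LYP-D3(BJ)/def2-SVP in the gas phase. With the low modes handled as just described, the same standard state gives a 21.6 kcal/mol barrier in free energy (low modes after Grimme, 1 M) above the separated molecules at ωB97M-V/def2-TZVP//B3LYP-D3(BJ)/def2-SVP in the gas phase.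

The path ends with a -53.7 kcal/mol reaction energy in electronic energy between the minima at the two ends of the path at ωB97M-V/def2-TZVP//B3LYP-D3(BJ)/def2-SVP in the gas phase. The geometry level gives a -53.9 kcal/mol reaction energy in electronic energy between the minima at the two ends of the path at B3LYP-D3(BJ)/def2-SVP in the gas phase.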